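Two bonds have to be made and one broken in the step we write on the board, `C[O:2][C:3]Cl.CC(C)[SiH:8](C)C>>CC(C)[Si:8](C)(C)[C@@H:3](Cl)[O:2]C`. C3-Si8 forms, C3-H8 forms, and Si8-H8 breaks. The step drawn here, read from left to right, is an insertion of a singlet carbene into the Si-H bond of a hydrosilane.

Let us read the two partners. On the left, C3 has just two neighbours, the oxygen O2 of a methoxy group and a chlorine. On the right, Si8 carries an isopropyl group, two methyl groups and the hydrogen H8. In the product, C3 has four neighbours: O2, the chlorine, Si8 and the former H8.

We take the saddle point of this step and the minima on both sides from an optimisation at B3LYP-D3(BJ)/def2-SVP in gas phase. Every other level we look at is a single point on those same structures. How high is the barrier to this step? How far do the numbers for this one saddle point differ from level to level? And what does the whole step release? We leave these open until the numbers stand on the board. The level is B3LYP-D3(BJ)/def2-SVP in the gas phase, the energies are given in electronic energy and a barrier is counted from the separated molecules, unless something else is named.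

We take the other levels by name, shift by shift: the two on the basis set of the geometry's own level, then the two on other basis sets. To begin, in electronic energy in the gas phase, the change from B3LYP-D3(BJ)/def2-SVP to B3LYP/def2-SVP//B3LYP-D3(BJ)/def2-SVP raises the barrier, counted from the separated molecules, by 7.4 kcal/mol. Staying on that basis set, we take up a second functional, and in electronic energy in the gas phase, the change from B3LYP-D3(BJ)/def2-SVP to PBE0-D3(BJ)/def2-SVP//B3LYP-D3(BJ)/def2-SVP lowers the barrier, counted from the separated molecules, by 3.2 kcal/mol. With a new basis set as well, in electronic energy in the gas phase, the change from B3LYP-D3(BJ)/def2-SVP to M06-2X/6-311+G(d,p)//B3LYP-D3(BJ)/def2-SVP raises the barrier, counted from the separated molecules, by 1.7 kcal/mol. For the last level on our list, in electronic energy in the gas phase, the change from B3LYP-D3(BJ)/def2-SVP to ωB97M-V/def2-TZVP//B3LYP-D3(BJ)/def2-SVP raises the barrier, counted from the separated molecules, by 2.7 kcal/mol.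

Now for the barriers themselves, in the same order of levels, once we have written down the one we started from. Our starting number is a 5.7 kcal/mol barrier above the separated molecules, in electronic energy at B3LYP-D3(BJ)/def2-SVP in the gas phase. The single point of our opening shift carries a 13.1 kcal/mol barrier above the separated molecules, in electronic energy at B3LYP/def2-SVP//B3LYP-D3(BJ)/def2-SVP in the gas phase. The next single point carries a 2.5 kcal/mol barrier above the separated molecules, in electronic energy at PBE0-D3(BJ)/def2-SVP//B3LYP-D3(BJ)/def2-SVP in the gas phase. The third has a 7.4 kcal/mol barrier above the separated molecules, in electronic energy at M06-2X/6-311+G(d,p)//B3LYP-D3(BJ)/def2-SVP in the gas phase. The fourth has an 8.4 kcal/mol barrier above the separated molecules, in electronic energy at ωB97M-V/def2-TZVP//B3LYP-D3(BJ)/def2-SVP in the gas phase.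

What about the whole step, from the two partners to the product? We begin again with the structures' own level, which has a reaction energy of -66.7 kcal/mol between the separate, relaxed molecules of the two sides, in electronic energy at B3LYP-D3(BJ)/def2-SVP in the gas phase. Next on the board stands a reaction energy of -59.5 kcal/mol between the separate, relaxed molecules of the two sides, in electronic energy at B3LYP/def2-SVP//B3LYP-D3(BJ)/def2-SVP in the gas phase. Then comes a reaction energy of -71.3 kcal/mol between the separate, relaxed molecules of the two sides, in electronic energy at PBE0-D3(BJ)/def2-SVP//B3LYP-D3(BJ)/def2-SVP in the gas phase. After that we write a reaction energy of -67.3 kcal/mol between the separate, relaxed molecules of the two sides, in electronic energy at M06-2X/6-311+G(d,p)//B3LYP-D3(BJ)/def2-SVP in the gas phase. Our list closes with a reaction energy of -63.6 kcal/mol between the separate, relaxed molecules of the two sides, in electronic energy at ωB97M-V/def2-TZVP//B3LYP-D3(BJ)/def2-SVP in the gas phase.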